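`c1coc(/[CH:5]=[CH:4]/[CH2:6][SiH3:3])c1`

Si3-C5 and Si3-C6 are the two bonds at stake in `c1coc(/[CH:5]=[CH:4]/[CH2:6][SiH3:3])c1>>c1coc([C@@H:5]([SiH3:3])[CH:4]=[CH2:6])c1`. Si3-C5 forms and Si3-C6 breaks, with the silyl group passing from C6, the methylene end of the chain, to C5, the carbon that bears the furan ring. The step drawn here, read from left to right, is a 1,3-silyl shift of an allylsilane.

Between these two carbons stands C4. In the drawing, C6-C4 rises to a double bond and C4-C5 drops to a single bond. How far has silicon left C6 by the time it reaches C5? Does anything lie between the two ends of the path?

How far from each carbon is silicon at the summit of the path? The optimised structure has 2.35 Å for Si3-C5 and 2.42 Å for Si3-C6 at the transition state. The ends of the path frame these distances with an Si3-C6 distance of 1.90 Å at the reactant end of the path and an Si3-C5 distance of 1.92 Å at the product end of the path.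

How far has each bond travelled? Here the bond orders are of Wiberg's kind, in the IAO basis and the charges are IAO charges, at B3LYP-D3(BJ)/def2-SVP. Si3-C5 stands at 25% of its change in bond order at the transition state, and Si3-C6 stands at 80% of its change in bond order. Which of the two changes comes first? Along the path Si3-C6 changes before Si3-C5.

What of the carbons between? The chain carries a bond order of 1.32 for C6-C4 at the transition state and a bond order of 1.20 for C4-C5.

Where does this structure lie between reactant and product? The two forming and breaking bonds have made 52% of their change in bond order on average, and this is a central transition state. Is there a resting point along the way? The path has a single stage.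

Which way does charge shift on the atoms involved? For Si3, the calculation has a charge of 0.63 e on Si3 at the reactant end of the path and a charge of 0.74 e on Si3 at the transition state. The receiving carbon carries a charge of -0.17 e on C5 at the reactant end of the path and a charge of -0.28 e on C5 at the transition state.

Two questions remain: the height of the climb and the place where the step ends. Energies are given in electronic energy at ωB97M-V/def2-TZVP//B3LYP-D3(BJ)/def2-SVP in the gas phase, unless something else is named, and a barrier is counted from the minimum at the reactant end of the path. The passage of silicon from C6 to C5 costs a barrier in electronic energy above the minimum at the reactant end of the path at ωB97M-V/def2-TZVP//B3LYP-D3(BJ)/def2-SVP in the gas phase that comes to 47.9 kcal/mol. The step ends with a reaction energy of 5.7 kcal/mol in electronic energy between the minima at the two ends of the path at ωB97M-V/def2-TZVP//B3LYP-D3(BJ)/def2-SVP in the gas phase.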